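The ethyl member: `CC[C@H:6]1[O:9][C:3](=O)[C:5]1(C)C>>CC[CH:6]=[C:5](C)C.O=[C:3]=[O:9]`. The 3-furyl member: `C[C:5]1(C)[C:3](=O)[O:9][C@@H:6]1c1ccoc1>>C[C:5](C)=[CH:6]c1ccoc1.O=[C:3]=[O:9]`. As drawn, from left to right, either reaction is a loss of carbon dioxide from a beta-lactone ([2+2] cycloreversion to an alkene).

The single change between the two structures is the group on C6: an ethyl group in the ethyl member, a 3-furyl group in the 3-furyl member. The ethyl group is joined to C6 through its methylene carbon. The 3-furyl group is a five-membered ring of four carbons and one oxygen, joined to C6 through a ring carbon that is not bonded to the furan oxygen. Each reactant holds a four-membered ring of C3, C5, C6 and O9. C3 is the carbonyl carbon of the lactone, and O9 is the ring oxygen that links C3 to C6. C5 carries two methyl groups, and C6 carries one hydrogen beside the varied group. Two bonds break in both reactions: C5-C3 and C6-O9. C5-C6 rises to a double bond, and O9-C3 rises to a double bond. The varied group therefore stands directly on a reacting atom, and C6 is a stereocentre in the reactant that ceases to be one in the alkene. The products are carbon dioxide, which contains C3 and O9, and an alkene with its double bond between C5 and C6.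

The numbers compared are electronic energies in the gas phase; no structure is optimised anew for either level: the geometries are those of B3LYP-D3(BJ)/def2-SVP; both members' barriers are counted from the reactant at its lowest located minimum; no lower barrier is named where the two lie within 1.0 kcal/mol. At M06-2X/def2-TZVP one finds a barrier of 41.3 kcal/mol for the ethyl member and of 39.6 kcal/mol for the 3-furyl member, a gap of 1.7 kcal/mol with the 3-furyl member as the lower. The barriers at ωB97M-V/def2-TZVP are 40.6 kcal/mol for the ethyl member and 39.4 kcal/mol for the 3-furyl member; the 3-furyl member's is the lower by 1.2 kcal/mol. The ethyl member's barrier moves by -0.7 kcal/mol from M06-2X/def2-TZVP to ωB97M-V/def2-TZVP, the 3-furyl member's by -0.2 kcal/mol: the gap (the 3-furyl member's barrier less the ethyl member's) goes from -1.7 kcal/mol to -1.2 kcal/mol and so moves by 0.5 kcal/mol. Among 196 counted pairs that 106 reactions of the class form, 0.6 kcal/mol is the median size of a barrier's move and 0.3 kcal/mol that of a gap's; eight of ten gaps move by 0.5 kcal/mol or less; where the gap is called at M06-2X/def2-TZVP, in 145 pairs, the order holds at ωB97M-V/def2-TZVP in 139, turns in none and is too close to call in 6; the count holds this pair too. Turning to a further pair of the class, the gap at ωB97M-V/def2-TZVP is usually found within 0.5 kcal/mol of the gap at M06-2X/def2-TZVP; a single barrier is another matter: its median move, 0.6 kcal/mol, is at least twice the gap's, 0.3 kcal/mol; these numbers leave aside how near either level comes to the truth. This pair's own move of the gap, 0.5 kcal/mol, lies within the 0.5 kcal/mol of eight in ten; the 3-furyl member has the lower barrier at M06-2X/def2-TZVP and at ωB97M-V/def2-TZVP alike: the order holds.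

How often such an estimate holds was counted on some computed cases of the class; for further cases it may hold less often.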